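What can be read off the drawing before any number is asked for? The reactant `C=C(C)[NH:7][O:8][C:9]#N` carries on N7 one hydrogen and a propenyl group, that is, an alkene carbon that also bears a methyl group. N7 is bonded to O8, and O8 is bonded to C9, the carbon of a cyano group. In the product `C=C(C)[N@H+:7]([C:9]#N)[O-:8]` the cyano carbon sits on N7, which now has four substituents and a formal positive charge, while O8 keeps only its bond to N7 and has a formal negative charge. Two bonds are involved: N7-C9 forms and O8-C9 breaks. N7, O8 and C9 are the three atoms of the ring in the transition state.

What would one expect from this alone? The forecaster reasoned that the lone pair on N7 would start to bond to C9 while the oxygen still held on. It thought that C9 could keep partial bonds to both neighbours through its pi system, so that the cleavage would be a consequence of the attack. The forecaster pictured the shift as a single continuous motion and expected no hidden intermediate. It reasoned that a charge-separated product without a surrounding medium should lie above the neutral reactant, so the saddle point should look like the product. For the height, the forecaster weighed a three-membered ring and a stiff linear migrating group against a nitrogen that it thought a good donor and a carbon that it thought a good acceptor.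

Before any of this can be tested, two conventions have to be known. On the energies: energies are given in electronic energy at B3LYP-D3(BJ)/def2-SVP in the gas phase, unless something else is named, and a barrier is counted from the minimum at the reactant end of the path. On the bonding measures: by bond order is meant the Wiberg bond order in the IAO basis, by charge the IAO charge.

Where do the three atoms stand near the start of the stretch, and what has been paid by then? The calculation gives that at 5% of the stretch of the path in which the bonds change the electronic energy at B3LYP-D3(BJ)/def2-SVP in the gas phase is 18.6 kcal/mol above the minimum at the reactant end of the path, with N7-C9 at 1.93 Å (bond order 0.08), O8-C9 at 1.31 Å (1.10).

How high is the top? The calculation puts it at a barrier of 51.1 kcal/mol in electronic energy above the minimum at the reactant end of the path at B3LYP-D3(BJ)/def2-SVP in the gas phase. A second functional on the same geometries yields a barrier of 49.5 kcal/mol in electronic energy above the minimum at the reactant end of the path at ωB97M-V/def2-TZVP//B3LYP-D3(BJ)/def2-SVP in the gas phase. On the height, the blind forecast of 33.0 kcal/mol for the barrier in electronic energy above the minimum at the reactant end of the path at B3LYP-D3(BJ)/def2-SVP in the gas phase came out 18.1 kcal/mol too low.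

Where along the stretch is that top? According to the calculation, the transition state comes at 73% of the stretch of the path in which the bonds change. On the position, the blind forecast that the transition state would be late holds: judged by how far the bond changes have come, the transition state is late.

How do the two bonds compare there? The bond orders say that at the transition state, O8-C9 is less advanced than N7-C9. A sceptic wants the midpoints as well: N7-C9 reaches half of its change at 46% of the stretch of the path in which the bonds change, and O8-C9 reaches half of its change at 63% of that stretch. On the sequence, the blind forecast that N7-C9 would change before O8-C9 along the path has the numbers leaning in its favour: they put N7-C9 ahead, though not by enough on every measure for a firm call.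

What remains of the contact between oxygen and carbon at the far end of the stretch, and where is the energy there? The calculation gives that at 99% of the stretch of the path in which the bonds change the electronic energy at B3LYP-D3(BJ)/def2-SVP in the gas phase is 46.8 kcal/mol above the minimum at the reactant end of the path, with N7-C9 at 1.39 Å (bond order 0.97), O8-C9 at 1.87 Å (0.22).

Is there any pause on the way? On the shape of the path, the blind forecast that the path would run in one stage holds: the path has a single stage.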